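`CC(C)(C)O[C@@H:1]1[C:9](C)=[CH:6][O:4]1>>CC(C)(C)O/[CH:1]=[C:9](\C)[CH:6]=[O:4]`

`C[Si](C)(C)O[C@@H:1]1[C:9](C)=[CH:6][O:4]1>>C[Si](C)(C)O/[CH:1]=[C:9](\C)[CH:6]=[O:4]`

The pair shown is made of two reactions of a single class: from left to right as drawn, a four-electron ring opening of a 2H-oxete each time.

A single change separates the two reactions: the oxygen bonded to C1 carries a tertiary carbon with three methyl groups in the tert-butoxy member, and a silicon with three methyl groups in the trimethylsiloxy member. On the left-hand side of each reaction stands one molecule, a four-membered ring of C1, C9, C6 and O4, with a double bond between C6 and C9. On the right-hand side stands one open-chain molecule, an aldehyde with C6 as its carbonyl carbon and with C9 joined by a double bond to C1. O4-C1 breaks, so the ring is gone. C9-C1 rises to a double bond, O4-C6 rises to a double bond, and C6-C9 drops to a single bond. The changed group sits on C1 on both sides, bound through its oxygen. On the left-hand side, C1 is the ring carbon that holds O4; on the right-hand side, C1 is the end of the double bond to C9. C1 is therefore an atom whose bonds change, the oxygen of the group stands next to it, and the tertiary carbon or the silicon lies beyond that oxygen.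

Which member has the lower, that is the more negative, reaction energy is said only for differences above 1.0 kcal/mol; right-hand side less left-hand side, taken between the reactant and the product, each at its lowest located minimum: that is either member's reaction energy; neither kind of energy has structures of its own: structures and harmonic frequencies are those of B3LYP-D3(BJ)/def2-SVP; what is compared throughout is the reaction energy at B3LYP-D3(BJ)/def2-SVP in the gas phase; each free energy is that of ideal gases at 1 atm and 298.15 K.

In electronic energy the reaction energy of the tert-butoxy member is -31.7 kcal/mol and that of the trimethylsiloxy member -27.7 kcal/mol, so that the tert-butoxy member lies 4.0 kcal/mol lower.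

In free energy, -33.5 kcal/mol is computed as the reaction energy of the tert-butoxy member, -30.3 kcal/mol as that of the trimethylsiloxy member: a difference of 3.2 kcal/mol, and the tert-butoxy member lies lower.

Subtracting the tert-butoxy member's reaction energy from the trimethylsiloxy member's gives the energy of a formal exchange: the trimethylsiloxy member's reaction forwards, the tert-butoxy member's backwards.

Between electronic energy and free energy the shifts in reaction energy are -1.8 kcal/mol for the tert-butoxy member, -2.6 kcal/mol for the trimethylsiloxy member; the difference reads +4.0 kcal/mol in electronic energy and +3.2 kcal/mol in free energy and so changes by 0.8 kcal/mol.

For 368 pairs from 264 reactions of the class, this change of the kind of energy shifts a reaction energy by 1.4 kcal/mol and the difference within a pair by 0.4 kcal/mol, median sizes; in eight pairs out of ten the difference changes by at most 0.7 kcal/mol; 303 pairs can be ranked in electronic energy, and in free energy the ranking is unchanged in 290, reversed in none and lost, as too close, in 13; this pair is part of that count.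

Given a further pair from this class, the difference in electronic energy serves as the estimate in free energy, to within 0.7 kcal/mol eight times out of ten; the lower member stays the lower in 290 of 303 pairs that can be ranked; for a single reaction energy the median shift is 1.4 kcal/mol, two times the difference's 0.4 kcal/mol or more; agreement between the two settings is counted; the accuracy of the harmonic treatment is a separate matter.

In this pair the difference changes by 0.8 kcal/mol, outside the rule's 0.7 kcal/mol; the tert-butoxy member stays the lower member, in electronic energy and in free energy.

How often such an estimate holds was counted on some computed cases of the class; for further cases it may hold less often.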